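`C[C@:1]1(C(F)F)[CH2:4][C:3](=O)[O:9]1`

C1 carries a methyl group and a difluoromethyl group, and its other two bonds go to ring atoms: O9 and the methylene carbon C4. Next to C4 stands C3, a carbonyl carbon that is also bonded to O9, so the molecule is a cyclic ester. The reaction as drawn is `C[C@:1]1(C(F)F)[CH2:4][C:3](=O)[O:9]1>>C[C:1](C(F)F)=[O:9].O=[C:3]=[CH2:4]`. The step drawn here, read from left to right, is a [2+2] cycloreversion of a beta-lactone to a ketene and a carbonyl compound.

The starting molecule, `C[C@:1]1(C(F)F)[CH2:4][C:3](=O)[O:9]1`, holds a four-membered ring. Going around that ring, the atoms are C1, C4, C3 and O9, and O9 links C3 back to C1. C1 is the one stereocentre drawn, with four different neighbours: the methyl carbon, the difluoromethyl carbon, C4 and O9. The difluoromethyl carbon bears two fluorines and one hydrogen. C4 bears two hydrogens and no other group. C3 bears its carbonyl oxygen, which stands outside the ring.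

Two ring bonds break in this step: C4-C1 and O9-C3. These two lie opposite each other in the ring, so the molecule comes apart into two fragments, one holding C1 and O9, the other holding C3 and C4. Each of the other two ring bonds remains and gains a second bond: C1-O9 rises to a double bond, and C4-C3 rises to a double bond. The fragment with C1 is the ketone `C[C:1](=[O:9])C(F)F`, in which C1 now has three neighbours, and the stereocentre of the starting molecule is gone. The fragment with C3 is ketene, `[CH2:4]=[C:3]=O`, in which C3 bears two double bonds, one to the methylene end C4 and one to its carbonyl oxygen.

Geometries from B3LYP-D3(BJ)/def2-SVP; on them electronic energies in the gas phase, barriers from the reactant at its lowest located minimum. Between M06-2X/def2-TZVP and ωB97M-V/def2-TZVP this step's barrier moves by -0.1 kcal/mol: from 58.4 kcal/mol to 58.3 kcal/mol. Eight of ten of the 164 steps of its class computed alike show a move between +0.1 kcal/mol and +1.6 kcal/mol, with a median of +0.7 kcal/mol: this step lies under the lower end of that span. For a next step of this class computed alike: add the class's median to the barrier at M06-2X/def2-TZVP and allow for 0.9 kcal/mol: in eight of ten or more of these steps the sum lay that near the barrier at ωB97M-V/def2-TZVP. This step's own sum, 59.1 kcal/mol, misses its barrier at ωB97M-V/def2-TZVP by 0.8 kcal/mol: within the allowance; the allowance is the longer of the span's two sides, so a step beyond the span's nearer end can still lie within the allowance; without the median added the miss is 0.1 kcal/mol; this step is one of the 164 steps counted.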